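`C[C:2](=O)[O:9]/[CH:4]=[N:1]/c1ccc(C#N)cc1`

An acetyl group stands on O9 and a para-cyanophenyl ring on N1 in the step drawn as `C[C:2](=O)[O:9]/[CH:4]=[N:1]/c1ccc(C#N)cc1>>C[C:2](=O)[N:1](c1ccc(C#N)cc1)[CH:4]=[O:9]`. As drawn, from left to right, this step is a Mumm rearrangement. In the reactant `C[C:2](=O)[O:9]/[CH:4]=[N:1]/c1ccc(C#N)cc1`, O9 links the acetyl carbon C2 to C4, which carries one hydrogen and is drawn with a double bond to N1. C2 bears a methyl group and a carbonyl oxygen, and N1 has the ring as its second neighbour. The cyano group stands on the ring carbon para to N1. The product `C[C:2](=O)[N:1]([CH:4]=[O:9])c1ccc(C#N)cc1` is an isomer of the reactant and an imide. Here N1 carries three carbon groups: the acetyl group through C2, the formyl group through C4, and the para-cyanophenyl ring. O9 now has C4 as its one neighbour. The new bond on the product side is N1-C2, and O9-C2 breaks. The acetyl carbon C2 passes from O9 to N1. C4-O9 rises to a double bond, and C4-N1 drops to a single bond. Electronic energies in the gas phase are used throughout; by reaction energy is meant the difference between the reactant and the product, each at its lowest located minimum; the geometries come from B3LYP-D3(BJ)/def2-SVP and stay the same at both levels. From B3LYP-D3(BJ)/def2-SVP to ωB97M-V/def2-TZVP this step's reaction energy goes from -15.8 kcal/mol to -14.3 kcal/mol; that is a shift of +1.5 kcal/mol. Within the class, over 155 counted steps, the shift has its median at +2.3 kcal/mol; +1.5 kcal/mol to +3.1 kcal/mol holds eight of ten; among those counted, this step lies at the lower end of that span. For a further step of this class, add 2.3 kcal/mol to its reaction energy at B3LYP-D3(BJ)/def2-SVP to estimate the one at ωB97M-V/def2-TZVP, give or take 0.8 kcal/mol, that span's farthest reach from its median; the margin is on the shift between the two levels alone, not on how accurate either level is. This step by the rule: -15.8 kcal/mol plus 2.3 kcal/mol comes to -13.5 kcal/mol; the calculation at ωB97M-V/def2-TZVP has -14.3 kcal/mol, a gap of 0.8 kcal/mol, inside the margin; taken over unchanged, the value at B3LYP-D3(BJ)/def2-SVP would lie 1.5 kcal/mol from the one at ωB97M-V/def2-TZVP.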